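`C[C:6](C(F)F)=[CH2:4].Clc1ccc([C:8](=[O:1])[O:2][OH:9])cc1>>C[C@@:6]1(C(F)F)[CH2:4][O:9]1.Clc1ccc([C:8]([OH:1])=[O:2])cc1`

`C[C:6](C(F)F)=[CH2:4].O=[N+]([O-])c1cccc([C:8](=[O:1])[O:2][OH:9])c1>>C[C@:6]1(C(F)F)[CH2:4][O:9]1.O=[N+]([O-])c1cccc([C:8]([OH:1])=[O:2])c1`

Read from left to right, both reactions drawn here are of one class: each is an epoxidation of an alkene by a peracid (the Prilezhaev reaction).

In the 4-chlorophenyl member and the 3-nitrophenyl member alike, the partner of the peracid is one terminal alkene: C4 is a methylene end, double-bonded to C6, and C6 carries a methyl group and a difluoromethyl group. The oxidant in each is an aromatic peracid. Its carbonyl carbon C8 is double-bonded to O1 and single-bonded to O2, O2 is bonded to O9, and O9 carries H9. In both reactions C4-O9 and C6-O9 form, O9-H9 and O9-O2 break, and H9-O1 forms. C4-C6 drops to a single bond, C8-O1 drops to a single bond, and O2-C8 rises to a double bond. The one group changed is the aryl group on C8. In the 4-chlorophenyl member it is a benzene ring with chlorine para to the ring carbon bonded to C8; in the 3-nitrophenyl member it is a benzene ring with a nitro group meta to that carbon. C8 keeps its three neighbours and stands next to O1 and O2, which each gain or lose a bond. The chlorine and the nitro group stand on the ring, beyond C8, and no bond forms or breaks at either. One product is an epoxide, a three-membered ring of two carbons and one oxygen, with a methyl group and a difluoromethyl group on one ring carbon. The other is a carboxylic acid that keeps the aryl group of its peracid.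

The numbers compared are barriers at B3LYP-D3(BJ)/def2-SVP in the gas phase; either member's barrier starts from the separated molecules; two barriers that lie 1.0 kcal/mol or less apart count as too close to call; each structure is optimised at B3LYP-D3(BJ)/def2-SVP, and the harmonic frequencies are computed on it at the same level; for the free energies every molecule counts as an ideal gas at 1 atm and 298.15 K; the free energy, unlike the electronic energy, counts that two separate molecules give up free motion to reach one saddle point.

In electronic energy one finds a barrier of 13.0 kcal/mol for the 4-chlorophenyl member and of 11.8 kcal/mol for the 3-nitrophenyl member; the 3-nitrophenyl member's is the lower by 1.2 kcal/mol.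

The 4-chlorophenyl member comes to a barrier of 23.9 kcal/mol in free energy, the 3-nitrophenyl member to one of 22.9 kcal/mol, a gap of 1.0 kcal/mol: too close to call.

From electronic energy to free energy the 4-chlorophenyl member's barrier moves by +10.9 kcal/mol and the 3-nitrophenyl member's by +11.1 kcal/mol: the gap (the 3-nitrophenyl member's barrier less the 4-chlorophenyl member's) goes from -1.2 kcal/mol to -1.0 kcal/mol and so moves by 0.2 kcal/mol.

Among 551 counted pairs that 404 reactions of the class form, a single barrier moves by a median of 10.9 kcal/mol, the gap of a pair by a median of 0.3 kcal/mol, signs left aside; eight of ten gaps stay within 0.8 kcal/mol; among the 390 pairs with a called gap in electronic energy the order is the same in free energy for 361, the other way round for none and too close to call for 29; this pair is among those counted.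

As for a further pair of this class, take the gap in electronic energy as the estimate of the gap in free energy, usually to within 0.8 kcal/mol; a single barrier is another matter: its median move, 10.9 kcal/mol, is at least twice the gap's, 0.3 kcal/mol; none of these numbers says how accurate the harmonic treatment is.

Worked on this pair: a move of 0.2 kcal/mol, within the allowance of 0.8 kcal/mol; the pair's order, called in electronic energy, comes too close to call in free energy.

How often such an estimate holds was counted on some computed cases of the class; for further cases it may hold less often.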